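A: The bonds to make and break can be read off `C/[CH:9]=[CH:3]/[CH:8]=[CH:1]/COC/[CH:2]=[CH:4]/C(F)(F)F>>C[C@@H:9]1[CH:3]=[CH:8][C@@H:1]2COC[C@@H:2]2[C@H:4]1C(F)(F)F`. C9-C4 and C1-C2 form as new bonds, and no bond breaks outright. C3-C8 rises to a double bond, while C9-C3, C8-C1 and C4-C2 each drops to a single bond.

B: What do the new bonds tie together?

A: C9 carries the methyl group and C4 the trifluoromethyl group. C1 and C2 are linked through a chain of two methylene groups and the oxygen. The product therefore has a six-membered carbon ring fused to a five-membered ring that holds the oxygen.

B: Give the step its class.

A: The step drawn here, read from left to right, is an intramolecular Diels-Alder reaction.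

B: Where do the structures come from?

A: The saddle point and the minima on both sides were optimised at B3LYP-D3(BJ)/def2-SVP in gas phase. At the saddle point the ring fusion is cis. Every other level is a single point on those geometries.

B: Then two questions are open. How high is the barrier at the level of the optimisation, and what does each other level give?

A: Energies are given in electronic energy at B3LYP-D3(BJ)/def2-SVP in the gas phase, unless something else is named, and a barrier is counted from the reactant at its lowest located minimum. The step has a 21.6 kcal/mol barrier in electronic energy above the reactant at its lowest located minimum at B3LYP-D3(BJ)/def2-SVP in the gas phase.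

B: Go through the other levels, basis set by basis set, and then the other functional.

A: The list opens with a 21.0 kcal/mol barrier in electronic energy above the reactant at its lowest located minimum at B3LYP-D3(BJ)/6-31G(d)//B3LYP-D3(BJ)/def2-SVP in the gas phase. Next comes a 25.4 kcal/mol barrier in electronic energy above the reactant at its lowest located minimum at B3LYP-D3(BJ)/def2-TZVP//B3LYP-D3(BJ)/def2-SVP in the gas phase.

B: And the last level?

A: There the step has a 27.1 kcal/mol barrier in electronic energy above the reactant at its lowest located minimum at ωB97X-D/6-311+G(d,p)//B3LYP-D3(BJ)/def2-SVP in the gas phase.

B: What about the energy of the whole step, from open chain to fused rings?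

A: The calculation starts from a -34.3 kcal/mol reaction energy in electronic energy between the separate, relaxed molecules of the two sides at B3LYP-D3(BJ)/def2-SVP in the gas phase. The next entry is a -34.5 kcal/mol reaction energy in electronic energy between the separate, relaxed molecules of the two sides at B3LYP-D3(BJ)/6-31G(d)//B3LYP-D3(BJ)/def2-SVP in the gas phase. Then there is a -26.7 kcal/mol reaction energy in electronic energy between the separate, relaxed molecules of the two sides at B3LYP-D3(BJ)/def2-TZVP//B3LYP-D3(BJ)/def2-SVP in the gas phase. The final entry is a -37.9 kcal/mol reaction energy in electronic energy between the separate, relaxed molecules of the two sides at ωB97X-D/6-311+G(d,p)//B3LYP-D3(BJ)/def2-SVP in the gas phase.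

B: Back to the saddle point. How far does each single point lie from the barrier at the level of the optimisation?

A: Take the levels in the same order. Set against B3LYP-D3(BJ)/def2-SVP, B3LYP-D3(BJ)/6-31G(d)//B3LYP-D3(BJ)/def2-SVP moves the barrier, counted from the reactant at its lowest located minimum, by 0.6 kcal/mol, which counts as about the same, both in electronic energy in the gas phase. For the next basis set, set against B3LYP-D3(BJ)/def2-SVP, B3LYP-D3(BJ)/def2-TZVP//B3LYP-D3(BJ)/def2-SVP raises the barrier, counted from the reactant at its lowest located minimum, by 3.7 kcal/mol, both in electronic energy in the gas phase.

B: And the other functional?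

A: Here, set against B3LYP-D3(BJ)/def2-SVP, ωB97X-D/6-311+G(d,p)//B3LYP-D3(BJ)/def2-SVP raises the barrier, counted from the reactant at its lowest located minimum, by 5.5 kcal/mol, both in electronic energy in the gas phase.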